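What can be trusted before any calculation? The drawing. Each of the five members pairs a substituted cyclopentadiene with cyanoacetylene, and the reacting atoms carry the same labels throughout. In the diene of the cyano member, `N#C[C:5]1=[CH:6][CH:8]=[CH:9]C1`, C5 bears the group that varies, C6, C8 and C9 each bear one hydrogen, and a methylene unit closes the ring between C9 and C5. On the alkyne, `N#C[C:7]#[CH:2]`, C7 bears a cyano group and C2 a hydrogen. So the group that varies stands directly on a reacting atom, and that atom meets the cyano-bearing C7.

What has to happen? The cyano member's reaction is `N#C[C:5]1=[CH:6][CH:8]=[CH:9]C1.N#C[C:7]#[CH:2]>>N#C[C@:5]12C[C@H:9]([CH:8]=[CH:6]1)[CH:2]=[C:7]2C#N`. Two bonds form, C5-C7 and C9-C2, and the reacting atoms form a ring of six atoms at the transition state. C6-C8 rises to a double bond, C5-C6 and C8-C9 each drop to a single bond, and the triple bond C7-C2 ends as a double bond. The same list applies to all five members.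

What differs, then? The atom that ties the group to C5, and whatever hangs on that atom. In the methyl member, `C[C:5]1=[CH:6][CH:8]=[CH:9]C1`, and the ethyl member, `CC[C:5]1=[CH:6][CH:8]=[CH:9]C1`, a saturated carbon sits on C5, and the two differ by one methylene unit. In the methoxy member, `CO[C:5]1=[CH:6][CH:8]=[CH:9]C1`, the atom on C5 is oxygen. In the chloro member, `ClC1=CC=CC1`, it is chlorine. In the cyano member it is a carbon triply bonded to nitrogen.

What would one guess from these drawings alone? The forecaster reasoned that the diene would supply the electrons to an electron-poor alkyne. A group that enriches the diene should ease the reaction, and a group that drains it should make the barrier bigger. The forecaster judged that the methoxy group would be the strongest donor through its lone pairs and would give the lowest barrier. Methyl should come next as a weaker donor. The forecaster reasoned that ethyl would stand just behind methyl because its extra carbon would give essentially no further electronic help. The chloro group should withdraw by induction and return only a little through its lone pairs, and its barrier should stand above those of the alkyl groups. The forecaster expected that the cyano group would drain the diene termini and put two acceptors face to face; that member should have the highest barrier of the five.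

The barriers need a convention: energies are given in electronic energy at ωB97M-V/def2-TZVP//B3LYP-D3(BJ)/def2-SVP in the gas phase, unless something else is named, and a barrier is counted from the separated molecules. Then the five barriers themselves. The blind forecast that the barriers would rise in the order the methoxy member, the methyl member, the ethyl member, the chloro member and the cyano member holds as far as the calculation tells them apart: in rising order of the barrier in electronic energy above the separated molecules at ωB97M-V/def2-TZVP//B3LYP-D3(BJ)/def2-SVP in the gas phase: the methoxy member, 13.3 kcal/mol; the methyl member, 15.7 kcal/mol, and the ethyl member, 16.0 kcal/mol, about the same; the chloro member, 17.2 kcal/mol; the cyano member, 20.4 kcal/mol. How wide is the gap? Across the series it comes to a range of 7.1 kcal/mol between the lowest and the highest value of the barrier in electronic energy above the separated molecules at ωB97M-V/def2-TZVP//B3LYP-D3(BJ)/def2-SVP in the gas phase in the series.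

What else changes from member to member? One candidate is the reaction energy. In rising order of the reaction energy in electronic energy between the separate, relaxed molecules of the two sides at ωB97M-V/def2-TZVP//B3LYP-D3(BJ)/def2-SVP in the gas phase: the ethyl member, -40.9 kcal/mol, and the methyl member, -40.6 kcal/mol, about the same; the chloro member, -39.2 kcal/mol; the methoxy member, -37.1 kcal/mol; the cyano member, -34.1 kcal/mol. Does a lower barrier go with a lower reaction energy?

Among the five members, in six of the nine pairs that differ in both, the lower barrier in electronic energy above the separated molecules at ωB97M-V/def2-TZVP//B3LYP-D3(BJ)/def2-SVP in the gas phase goes with the lower reaction energy between the separate, relaxed molecules of the two sides, in the other three with the higher: the two do not go one way together.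

Next stands the geometry of the saddle point. In rising order of the length of C5-C7 at the transition state: the cyano member, 2.63 Å, and the chloro member, 2.64 Å, about the same; the methoxy member, 2.80 Å; the methyl member, 2.88 Å, and the ethyl member, 2.89 Å, about the same. Does a lower barrier go with a longer C5-C7 distance?

Among the five members, in six of the eight pairs that differ in both, the lower barrier in electronic energy above the separated molecules at ωB97M-V/def2-TZVP//B3LYP-D3(BJ)/def2-SVP in the gas phase goes with the longer C5-C7 distance at the transition state, in the other two with the shorter; in one further pair the barrier differs though that distance does not.

The other new bond, C9-C2, has to be checked on its own. The optimised structures have C9-C2 at 2.00 Å at the transition state of the cyano member and C9-C2 at 2.01 Å at the transition state of the chloro member. The methoxy member has C9-C2 at 1.97 Å at the transition state of the methoxy member, and the alkyl pair has C9-C2 at 1.96 Å at the transition state of the methyl member and C9-C2 at 1.96 Å at the transition state of the ethyl member. Does a lower barrier go with a shorter C9-C2 distance?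

Among the five members, in every pair that differs in both, the lower barrier in electronic energy above the separated molecules at ωB97M-V/def2-TZVP//B3LYP-D3(BJ)/def2-SVP in the gas phase goes with the shorter C9-C2 distance at the transition state; in four further pairs the barrier differs though that distance does not.

For how far the two new bonds have come, the bond orders are of Wiberg's kind, in the IAO basis, at B3LYP-D3(BJ)/def2-SVP. On average the two forming bonds stand at 29% of their change in bond order at the transition state of the methoxy member, and on average the two forming bonds stand at 32% of their change in bond order at the transition state of the cyano member. The transition state is early in all five members. Which of the two new bonds has gone further at the saddle point? At the transition state of the methoxy member, C9-C2 is further along than C5-C7, and C9-C2 is further along than C5-C7 at the transition state of the cyano member. How evenly do the two bonds change in each member? In rising order of the synchronicity at the transition state: the methoxy member, 0.39, and the ethyl member, 0.44, and the methyl member, 0.44, about the same; the chloro member, 0.56, and the cyano member, 0.58, about the same.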